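Exam question: in the step `CCOC(C)(C)[CH:4]=[O+:3][BH3-:6]>>CCOC(C)(C)[CH2:4][O:3][BH2:6]`, where does the transition state lie on the path, and how high is the barrier?

The answer starts at the reactant end of the path, with `CCOC(C)(C)[CH:4]=[O+:3][BH3-:6]`. Here O3 stands between C4 and B6 in the chain of atoms. C4 is double-bonded to O3 and carries one hydrogen of its own, along with a carbon that holds two methyl groups and an ethoxy group. B6 holds three hydrogens, among them H6, and is bonded to O3. As drawn, O3 bears a formal positive charge and B6 a formal negative charge. The step drawn here, read from left to right, is a hydride shift from boron to carbon in the Lewis adduct of a borane and a carbonyl compound.

The other end of the path is `CCOC(C)(C)[CH2:4][O:3][BH2:6]`. There the former H6 is bonded to C4, B6 keeps its two other hydrogens, and both formal charges are gone. Reading the two drawings against each other, H6-C4 forms and B6-H6 breaks. C4-O3 drops to a single bond, so C4 now carries two hydrogens. B6-O3 is drawn as a single bond on both sides. Neither side holds a ring. What the drawings leave open is the energy along the way between them.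

For the numbers, two conventions apply. The level is B3LYP-D3(BJ)/def2-SVP in the gas phase and the energies are given in electronic energy, unless something else is named; a barrier is counted from the minimum at the reactant end of the path. By bond order is meant the Wiberg bond order in the IAO basis, by charge the IAO charge.

Where does the transition state lie? The transition state comes at 7% of the stretch of the path in which the bonds change. Judged by how far the bond changes have come at the transition state, 8% on average (under 40% early, over 60% late), the transition state is early; the per cent of the stretch says where it lies on the way, which is another measure.

How high does it stand? The climb comes out as a barrier of 14.9 kcal/mol in electronic energy above the minimum at the reactant end of the path at B3LYP-D3(BJ)/def2-SVP in the gas phase. Beside it the calculation places a barrier of 13.3 kcal/mol in electronic energy above the minimum at the reactant end of the path at ωB97M-V/def2-TZVP//B3LYP-D3(BJ)/def2-SVP in the gas phase. Along the path the bonds change in one stage.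

The bonds to look at now are the two at H6, namely B6-H6 and H6-C4. 27% into the stretch of the path in which the bonds change, the electronic energy at B3LYP-D3(BJ)/def2-SVP in the gas phase stands at 12.6 kcal/mol above the minimum at the reactant end of the path; H6-C4 is 1.75 Å long (bond order 0.22), B6-H6 is 1.29 Å long (0.67).

Look again at H6, with its bonds to B6 and C4. 97% into that stretch the energy stands at -15.2 kcal/mol; H6-C4 is 1.11 Å long (bond order 0.88), B6-H6 is 2.00 Å long (0.04).

At 97% of that stretch the path is not yet at its end: the energy there lies 22.5 kcal/mol above the minimum at the product end of the path. The calculation gives a -37.7 kcal/mol reaction energy in electronic energy between the minima at the two ends of the path at B3LYP-D3(BJ)/def2-SVP in the gas phase.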